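On seeing the structures, the forecaster thought of a cycloaddition in which both new bonds would close in one transition state. What can be read off the drawings before any reasoning? `C[Si](C)(C)[N:8]=[N+:3]=[N-:1].C1CC1[CH:6]=[CH2:4]>>C[Si](C)(C)[N:8]1[N:3]=[N:1][CH2:4][C@H:6]1C1CC1` is the labelled reaction. One molecule carries a chain of three nitrogen atoms, N8, N3 and N1, with a trimethylsilyl group on N8. The other carries a vinyl group, C6 and C4, with a cyclopropyl ring on C6 and a methylene end at C4. In the product N8-C6 forms and N1-C4 forms, so a five-membered ring is drawn with the silyl group and the cyclopropyl ring on neighbouring ring atoms. To fix the names: partner A is `C[Si](C)(C)[N:8]=[N+:3]=[N-:1]`, which bears N1, N3 and N8, and partner B is `[CH2:4]=[CH:6]C1CC1`, which bears C4 and C6.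

How did the forecast go from there to lengths? The forecaster reasoned that the cyclopropyl group would act as a pi donor toward C6. It reasoned that the terminal carbon would therefore be the place where bonding to the terminal nitrogen goes further. The bond from the silylated nitrogen to the substituted carbon was expected to stay the longer of the two at the saddle point, and the forecaster thought that the two large groups side by side would stretch it further.

How did it reach a barrier? The forecaster argued that an alkene with no activating group should react sluggishly with such a partner. It reasoned that joining two molecules into one would cost free energy in the gas phase. The silyl group and the cyclopropyl group were expected to take something off the electronic part of the climb.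

And the look of the transition state? The forecaster pictured both new bonds as roughly midway to completion, so it guessed a central saddle point.

What has to be known to test the lengths? The geometry of the saddle point, where the reacting atoms form a ring of five atoms. The optimised structure has N8-C6 at 2.15 Å at the transition state. On that distance, the forecast of 2.35 Å for N8-C6 was 0.20 Å too long. The other new bond is found as N1-C4 at 2.07 Å. The forecast of 2.15 Å for N1-C4 was 0.08 Å too long, which counts as a hit. For scale, the ring once closed shows N8-C6 at 1.48 Å at the product end of the path and N1-C4 at 1.48 Å.

A length alone does not tell how far a bond has come; what measure is used? Here the bond orders are of Wiberg's kind, in the IAO basis and the charges are IAO charges, at B3LYP-D3(BJ)/def2-SVP. By that measure N8-C6 stands at 36% of its change in bond order at the transition state, and N1-C4 stands at 42% of its change in bond order. Over the pair, the two forming bonds have made 39% of their change in bond order on average. What of the multiple bonds that give way as the ring closes? The saddle point carries a C6-C4 bond order of 1.50 and an N3-N1 bond order of 2.04. In the drawing, C6-C4 and N8-N3 drop from double to single, while N3-N1 is double on both sides and gives way only in its computed bond order. Where on the path does that place the saddle point? The blind forecast that the transition state would be central does not hold: the saddle point is early.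

Does charge pass between the two molecules? In the calculation partner A has taken up 0.07 e of charge at the transition state.

What must be fixed before an energy is quoted? The convention: the level is ωB97M-V/def2-TZVP//B3LYP-D3(BJ)/def2-SVP in the gas phase and the energies are given in free energy (harmonic, 1 M), unless something else is named; a barrier is counted from the separated molecules. What does it cost to bend each molecule into its shape at the saddle point? As computed, the electronic distortion energy of partner A at B3LYP-D3(BJ)/def2-SVP in the gas phase, 25.7 kcal/mol, is larger than that of partner B, 7.7 kcal/mol. Set against what the bent molecules get back from each other, the 25.7 kcal/mol of electronic energy to distort partner A, the 7.7 kcal/mol of electronic energy to distort partner B and the electronic interaction energy of -17.8 kcal/mol between them add up to the barrier of 15.6 kcal/mol in electronic energy above the separated molecules at B3LYP-D3(BJ)/def2-SVP in the gas phase. Where does the reaction end in energy? The closed ring comes with a reaction energy of -9.5 kcal/mol in free energy (harmonic, 1 M) between the separate, relaxed molecules of the two sides at ωB97M-V/def2-TZVP//B3LYP-D3(BJ)/def2-SVP in the gas phase. How high is the climb in the quantity that was forecast? The calculation finds a barrier in free energy (harmonic, 1 M) above the separated molecules at ωB97M-V/def2-TZVP//B3LYP-D3(BJ)/def2-SVP in the gas phase that comes to 34.3 kcal/mol. As to this height, the blind forecast of 31.0 kcal/mol for the barrier in free energy (harmonic, 1 M) above the separated molecules at ωB97M-V/def2-TZVP//B3LYP-D3(BJ)/def2-SVP in the gas phase was 3.3 kcal/mol too low.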